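Both starting molecules can be read directly. The diene `Br[C:10]([CH:11]=[CH2:3])=[CH2:7]` carries bromine on the inner carbon C10, which is joined to the methylene end C7; the other methylene end, C3, hangs on the unsubstituted inner carbon C11. The partner `O=C1C=CC(=O)[CH:6]=[C:9]1F` is a six-membered ring with two carbonyl groups and two carbon-carbon double bonds between them. One of these, C6-C9, bears fluorine on C9. The other is drawn with its labels in `O=C1C=C(F)C(=O)[CH:1]=[CH:2]1`: C1 and C2 each carry a hydrogen, C1 lies next to the carbonyl group that also adjoins the fluorinated carbon, and C2 lies next to the remote carbonyl group.

The fork has three branches. The diene can add across either double bond, its two ends can be paired with the two ring carbons either way round, and each pairing exists as an endo and an exo approach. On the fluorinated bond, path 7 (endo) and path 8 (exo) form C3-C6 and C7-C9, giving `O=C1C=CC(=O)[C@@:9]2(F)[CH2:7][C:10](Br)=[CH:11][CH2:3][C@@H:6]12`, while path 5 (endo) and path 6 (exo) form C3-C9 and C7-C6, giving `O=C1C=CC(=O)[C@:9]2(F)[CH2:3][CH:11]=[C:10](Br)[CH2:7][C@H:6]12`. On the unsubstituted bond, path 3 (endo) and path 4 (exo) form C3-C1 and C7-C2, while path 1 (endo) and path 2 (exo) form C3-C2 and C7-C1. In every case the reacting atoms make a ring of six at the transition state.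

From the structures alone, the forecaster reasoned that fluorine donates into its own double bond and that bonding at C9 would create a quaternary centre, so all four additions at C6-C9 should have barriers above the four at C1-C2. On the unsubstituted bond the forecaster thought that C2 would be the better receiver for C3, which it judged the more nucleophilic diene end (probably mistakenly, as bromine's π donation favours C7), so on that premise path 1 and path 2 should come slightly before path 3 and path 4. On the fluorinated bond the forecaster argued that C9 should take C3, which would put path 5 and path 6 before path 7 and path 8. The forecaster expected that the endo preference would outweigh the choice of pairing on either bond.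

For the energies, barriers are counted from the separated molecules; unless something else is named they are given in electronic energy, in the gas phase, at ωB97M-V/def2-TZVP//B3LYP-D3(BJ)/def2-SVP. On the ranking, the blind forecast that the barriers would rise in the order path 1, path 3, path 2, path 4, path 5, path 7, path 6 and path 8 holds as far as the calculation tells them apart: in rising order of the barrier in electronic energy above the separated molecules at ωB97M-V/def2-TZVP//B3LYP-D3(BJ)/def2-SVP in the gas phase: path 1, 13.1 kcal/mol, and path 3, 13.2 kcal/mol, about the same; path 7, 15.3 kcal/mol, and path 5, 15.7 kcal/mol, and path 4, 15.9 kcal/mol, and path 2, 16.0 kcal/mol, about the same; path 6, 18.0 kcal/mol, and path 8, 18.3 kcal/mol, about the same.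

The calculation spreads the eight barriers over a range of 5.2 kcal/mol between the lowest and the highest value of the barrier in electronic energy above the separated molecules at ωB97M-V/def2-TZVP//B3LYP-D3(BJ)/def2-SVP in the gas phase in the series. For the two endo additions at C1-C2, the barrier in electronic energy above the separated molecules at ωB97M-V/def2-TZVP//B3LYP-D3(BJ)/def2-SVP in the gas phase of path 1 and that of path 3 lie 0.1 kcal/mol apart, which counts as about the same. For the exo counterpart on the same pairing, the barrier in electronic energy above the separated molecules at ωB97M-V/def2-TZVP//B3LYP-D3(BJ)/def2-SVP in the gas phase of path 1 lies 2.9 kcal/mol below that of path 2. The product side can be set out as well, in rising order of the reaction energy in electronic energy between the separate, relaxed molecules of the two sides at ωB97M-V/def2-TZVP//B3LYP-D3(BJ)/def2-SVP in the gas phase: path 7, -46.9 kcal/mol, and path 8, -46.9 kcal/mol, and path 5, -46.8 kcal/mol, and path 6, -46.8 kcal/mol, and path 3, -46.1 kcal/mol, and path 4, -46.1 kcal/mol, and path 1, -45.9 kcal/mol, and path 2, -45.9 kcal/mol, about the same.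

What do the transition states themselves look like? Here bond orders are Wiberg bond orders in the IAO basis and charges are IAO charges, at B3LYP-D3(BJ)/def2-SVP. In position along the path, the transition state is early in all eight paths. For path 1, C3-C2 and C7-C1 are about equally far along at the transition state of path 1, and at the transition state of path 2, C7-C1 and C3-C2 are about equally far along. On path 3, C3-C1 stands at 31% of its change in bond order at the transition state of path 3, and C7-C2 stands at 37% of its change in bond order. On path 5, C3-C9 stands at 30% of its change in bond order at the transition state of path 5, and C7-C6 stands at 39% of its change in bond order. On path 7, C3-C6 stands at 38% of its change in bond order at the transition state of path 7, and C7-C9 stands at 31% of its change in bond order.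

The charges set the two double bonds apart by the atom that carries fluorine. Path 7 shows a charge of 0.25 e on C9 and a charge of -0.21 e on C6. Path 1 shows a charge of -0.17 e on C2 at the transition state of path 1 and a charge of -0.18 e on C1. For the bromine-side diene end across the series, the calculation places the paths in rising order of the charge on C7 at the transition state: path 7, -0.27 e, and path 8, -0.27 e, about the same; path 1, -0.24 e, and path 2, -0.24 e, and path 3, -0.24 e, and path 4, -0.24 e, and path 5, -0.24 e, and path 6, -0.24 e, about the same.

As to a single leading path, path 1 and path 3 lie too close to name a winner.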